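`C[N+:3](C)([O-:1])[CH2:2]/[CH:4]=[CH:9]/c1ccc(F)cc1`

Let me look at what sits on the reacting atoms. N3 carries two methyl groups, the oxide oxygen O1 and the methylene carbon C2. N3 bears a formal positive charge, and O1 bears a formal negative charge. C2 is joined to C4, and C4 is double-bonded to C9. C9 carries the para-fluorophenyl ring. Now I write the step down: `C[N+:3](C)([O-:1])[CH2:2]/[CH:4]=[CH:9]/c1ccc(F)cc1>>C[N:3](C)[O:1][C@H:9](c1ccc(F)cc1)[CH:4]=[CH2:2]`.

As drawn, from left to right, this step is a [2,3]-Meisenheimer rearrangement of an allylic amine oxide.

I read the changes off the two sides. C9-O1 forms. C2-N3 breaks. C4-C2 rises to a double bond. C9-C4 drops to a single bond. The product has a neutral nitrogen and no formal charges.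

How high is the climb? The forecaster reasoned that bond making and bond breaking would happen together. It expected no charged or radical intermediate on the way. The forecaster thought the reactant would start relatively high because its charge separation should be poorly stabilised. It reasoned that the bond to the charged nitrogen should be weak. The forecaster expected the aryl ring to help with partial positive character at C9. A rearrangement under mild warming would be the result.

And the end point? The forecaster reasoned that a strong carbon-oxygen bond would replace a weak carbon-nitrogen bond. It argued that the charge separation would disappear as well. The lost conjugation between the vinyl group and the aryl ring should take back some driving force. The reaction should still run strongly downhill.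

I fix the convention now. The level is ωB97M-V/def2-TZVP//B3LYP-D3(BJ)/def2-SVP in the gas phase and the energies are given in electronic energy, unless something else is named; a barrier is counted from the reactant at its lowest located minimum. The calculation arrives at a barrier in electronic energy above the reactant at its lowest located minimum at ωB97M-V/def2-TZVP//B3LYP-D3(BJ)/def2-SVP in the gas phase that comes to 20.5 kcal/mol. The blind forecast of 19.0 kcal/mol for the barrier in electronic energy above the reactant at its lowest located minimum at ωB97M-V/def2-TZVP//B3LYP-D3(BJ)/def2-SVP in the gas phase lies 1.5 kcal/mol under the calculated value and counts as a hit.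

Now I walk through the kinds of energy. Zero-point energy is the vibrational energy that a molecule keeps even in its lowest state. Taking it in, I have a barrier in electronic energy with zero-point energy above the reactant at its lowest located minimum at ωB97M-V/def2-TZVP//B3LYP-D3(BJ)/def2-SVP in the gas phase that comes to 18.8 kcal/mol. The next rung brings a barrier in enthalpy above the reactant at its lowest located minimum at ωB97M-V/def2-TZVP//B3LYP-D3(BJ)/def2-SVP in the gas phase that comes to 18.7 kcal/mol. Free energy comes next, and I write down a barrier in free energy (harmonic, 1 atm) above the reactant at its lowest located minimum at ωB97M-V/def2-TZVP//B3LYP-D3(BJ)/def2-SVP in the gas phase that comes to 19.1 kcal/mol. The other standard state leaves me with a barrier in free energy (harmonic, 1 M) above the reactant at its lowest located minimum at ωB97M-V/def2-TZVP//B3LYP-D3(BJ)/def2-SVP in the gas phase that comes to 19.1 kcal/mol. Low modes are next, and I note a barrier in free energy (low modes after Grimme, 1 atm) above the reactant at its lowest located minimum at ωB97M-V/def2-TZVP//B3LYP-D3(BJ)/def2-SVP in the gas phase that comes to 18.9 kcal/mol. The same treatment at the other standard state brings a barrier in free energy (low modes after Grimme, 1 M) above the reactant at its lowest located minimum at ωB97M-V/def2-TZVP//B3LYP-D3(BJ)/def2-SVP in the gas phase that comes to 18.9 kcal/mol.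

Where does the step lead? The path ends with a -11.1 kcal/mol reaction energy in electronic energy between the minima at the two ends of the path at ωB97M-V/def2-TZVP//B3LYP-D3(BJ)/def2-SVP in the gas phase. I also note a -12.4 kcal/mol reaction energy in electronic energy between the minima at the two ends of the path at B3LYP-D3(BJ)/def2-SVP in the gas phase. The separate molecules show a -11.1 kcal/mol reaction energy in electronic energy between the separate, relaxed molecules of the two sides at ωB97M-V/def2-TZVP//B3LYP-D3(BJ)/def2-SVP in the gas phase. The blind forecast of -27.0 kcal/mol for the reaction energy in electronic energy between the separate, relaxed molecules of the two sides at ωB97M-V/def2-TZVP//B3LYP-D3(BJ)/def2-SVP in the gas phase lies 15.9 kcal/mol under the calculated value.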